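The question is how high the barrier lies on each of the two paths by which `C=[N+]([O-])c1ccccc1` and `C#Cc1cc(F)cc(F)c1` can close a five-membered ring, and what sets the two transition states apart.

Start with the drawn structures, labelled as `c1ccc([N+:7](=[CH2:9])[O-:8])cc1` and `Fc1cc(F)cc([C:1]#[CH:5])c1`. In the first molecule N7 bears a formal positive charge and a phenyl group. It is joined to O8, which bears a formal negative charge, and by a double bond to C9. C9 is a methylene end with two hydrogens and no other group. In the second molecule C1 and C5 are joined by a triple bond. C1 carries a phenyl ring with a fluorine atom at each meta position, and C5 carries one hydrogen.

Each molecule offers two reacting ends, and two pairings are possible. The first pairing, the substituted carbon at carbon path, is drawn as `c1ccc([N+:7](=[CH2:9])[O-:8])cc1.Fc1cc(F)cc([C:1]#[CH:5])c1>>Fc1cc(F)cc([C:1]2=[CH:5][O:8][N:7](c3ccccc3)[CH2:9]2)c1`: C9-C1 forms and O8-C5 forms. The second pairing, the substituted carbon at oxygen path, is drawn as `c1ccc([N+:7](=[CH2:9])[O-:8])cc1.Fc1cc(F)cc([C:1]#[CH:5])c1>>Fc1cc(F)cc([C:1]2=[CH:5][CH2:9][N:7](c3ccccc3)[O:8]2)c1`: C9-C5 forms and O8-C1 forms. In both products C9-N7 drops to a single bond and C1-C5 is drawn double. Both rings hold the same five atoms, in a different sequence.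

The forecaster reasoned that the carbon-carbon bond would be the more advanced of the two new bonds. The forecaster pictured C9-C5 reaching the more accessible alkyne end and leaving developing character on C1, where the aryl ring could delocalize it. On the rival path C9-C1 would bring C9 directly against the aryl-bearing carbon. That path would also leave the developing character on C5, where nothing would stabilize it. The forecaster expected that the substituted carbon at oxygen path would have the lower barrier. The forecaster judged that the electronic bias of the aryl group would be moderate and that the gap would be sized to match.

What follows is electronic energy at ωB97M-V/def2-TZVP on geometries from B3LYP-D3(BJ)/def2-SVP in the gas phase, with each barrier counted from the separated molecules, wherever nothing else is named. The blind forecast that the substituted carbon at oxygen path would have the lower barrier holds: the barrier in electronic energy above the separated molecules at ωB97M-V/def2-TZVP//B3LYP-D3(BJ)/def2-SVP in the gas phase on the substituted carbon at carbon path, 9.8 kcal/mol, is higher than that on the substituted carbon at oxygen path, 8.6 kcal/mol. For the size of the gap, the blind forecast of 1.5 kcal/mol for the gap by which the substituted carbon at oxygen path would lie below the other, both barriers taken in electronic energy above the separated molecules at ωB97M-V/def2-TZVP//B3LYP-D3(BJ)/def2-SVP in the gas phase, came out 0.3 kcal/mol too large, which counts as a hit. In the calculation, the barrier in electronic energy above the separated molecules at ωB97M-V/def2-TZVP//B3LYP-D3(BJ)/def2-SVP in the gas phase of the substituted carbon at carbon path lies 1.2 kcal/mol above that of the substituted carbon at oxygen path. The substituted carbon at oxygen path is favoured over the substituted carbon at carbon path, of the paths computed.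

The bonds at the two saddle points come next, each with the reacting atoms in a ring of five atoms. Bond orders are Wiberg bond orders in the IAO basis, at B3LYP-D3(BJ)/def2-SVP. One optimised structure has C9-C1 at 2.28 Å and O8-C5 at 2.03 Å at the transition state of the substituted carbon at carbon path. In bond order, C9-C1 has made 28% of its change in bond order, and O8-C5 has made 32% of its change in bond order. O8-C5 and C9-C1 are about equally far along at the transition state of the substituted carbon at carbon path.

The other optimised structure has C9-C5 at 2.14 Å and O8-C1 at 2.34 Å at the transition state of the substituted carbon at oxygen path. Here C9-C5 has made 35% of its change in bond order, and O8-C1 has made 19% of its change in bond order. C9-C5 is further along than O8-C1 at the transition state of the substituted carbon at oxygen path. As to the position along the path, the transition state is early in both paths.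

The two products remain. The path ending in `Fc1cc(F)cc(C2=CON(c3ccccc3)C2)c1` comes to a reaction energy of -54.0 kcal/mol in electronic energy between the separate, relaxed molecules of the two sides at ωB97M-V/def2-TZVP//B3LYP-D3(BJ)/def2-SVP in the gas phase on the substituted carbon at carbon path. The path ending in `Fc1cc(F)cc(C2=CCN(c3ccccc3)O2)c1` comes to a reaction energy of -55.0 kcal/mol in electronic energy between the separate, relaxed molecules of the two sides at ωB97M-V/def2-TZVP//B3LYP-D3(BJ)/def2-SVP in the gas phase on the substituted carbon at oxygen path.

Finally, the barrier in electronic energy above the separated molecules at B3LYP-D3(BJ)/def2-SVP in the gas phase on the substituted carbon at carbon path, 5.1 kcal/mol, is higher than that on the substituted carbon at oxygen path, 2.9 kcal/mol.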